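Start with what the forecaster could see: the azide `[N-:5]=[N+:3]=[N:7][C:6](=O)[c:4]1cccc(F)c1`, the products `N#N` and `O=C=Nc1cccc(F)c1`, the list of bonds that change, the level and the medium. What it could not see was any number from the calculation. So you and it begin from the same drawing.

What does that drawing tell you? In the reactant, the ring carbon C4 is bonded to the carbonyl carbon C6, C6 is bonded to N7, and N7 carries the N3 and N5 end of the azide. A fluorine stands on the ring, meta to C4. In the isocyanate, C4 stands on N7, while N3 and N5 have left as dinitrogen. So one bond forms, C4-N7, and two break, C4-C6 and N7-N3. Meanwhile C6-N7 gains double-bond character, and N3-N5 ends as the triple bond of dinitrogen.

What would you forecast from that alone? The forecaster pictured C4 bridging toward N7 as the dinitrogen left. It reasoned that the N7-N3 bond would have to be paid for before the migration could profit from the new C4-N7 bond. The forecaster concluded that this payment would fix the height of the barrier. The forecaster expected N7-N3 to be clearly stretched at the transition state, because the leaving dinitrogen would still interact with N7. The forecaster expected C4-C6 to be stretched more strongly, because the aryl group would already be bridging toward N7.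

And the look of the transition state? The forecaster argued that the driving force would pull it toward the reactant side. It reasoned that both breaking bonds would be substantially extended. It judged the transition state to be central.

Now leave the drawing and open the calculation. Before the first energy, you need the convention: energies are given in electronic energy at ωB97M-V/def2-TZVP//B3LYP-D3(BJ)/def2-SVP in the gas phase, unless something else is named, and a barrier is counted from the reactant at its lowest located minimum. End to end, the step comes with a reaction energy of -53.3 kcal/mol in electronic energy between the separate, relaxed molecules of the two sides at ωB97M-V/def2-TZVP//B3LYP-D3(BJ)/def2-SVP in the gas phase. How high is the climb on the way there? The calculation gives a barrier of 31.9 kcal/mol in electronic energy above the reactant at its lowest located minimum at ωB97M-V/def2-TZVP//B3LYP-D3(BJ)/def2-SVP in the gas phase. The blind forecast of 28.0 kcal/mol for the barrier in electronic energy above the reactant at its lowest located minimum at ωB97M-V/def2-TZVP//B3LYP-D3(BJ)/def2-SVP in the gas phase was 3.9 kcal/mol too low.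

Turn next to the geometry. Take the carbon-carbon bond: the optimised structures have C4-C6 at 1.49 Å at the reactant end of the path and C4-C6 at 1.56 Å at the transition state. The forecast of 1.80 Å for C4-C6 was 0.24 Å too long. For the nitrogen-nitrogen bond, the path has N7-N3 at 1.24 Å at the reactant end of the path and N7-N3 at 1.77 Å at the transition state. The forecast of 1.65 Å for N7-N3 was 0.12 Å too short, which counts as a hit. And the new contact? You find C4-N7 at 2.12 Å, and then C4-N7 at 1.39 Å at the product end of the path.

For what comes next, bond orders are Wiberg bond orders in the IAO basis and charges are IAO charges, at B3LYP-D3(BJ)/def2-SVP. What happens on the nitrogen that stays bonded to N5? You read a charge of 0.36 e on N3 at the reactant end of the path and a charge of 0.15 e on N3 at the transition state.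

How far has each bond come? The saddle point has N7-N3 with a bond order of 0.51, C4-C6 with a bond order of 0.80 and C4-N7 with a bond order of 0.18. The path runs in one stage, and along the path N7-N3 changes before C4-C6. N7-N3 has covered 65% of the way to its product bond order at the transition state. C4-C6 has covered 22% of the way to its product bond order, and C4-N7 has covered 16% of the way to its product bond order. The three forming and breaking bonds have made 34% of their change in bond order on average. As to the look of the saddle point, the blind forecast that the transition state would be central does not hold: this is an early transition state.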